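Notes to self, starting from what sits on the reacting atoms in the drawing: `C[BH-:7](C)[O+:9]=[CH:4]Cc1ccoc1>>C[B:7](C)[O:9][CH2:4]Cc1ccoc1`.

The step drawn here, read from left to right, is a hydride shift from boron to carbon in the Lewis adduct of a borane and a carbonyl compound.

On the left, B7 has four bonds: two methyl groups, H7 and O9. It carries the formal minus charge. O9 carries the formal plus charge and is double-bonded to C4. C4 bears one hydrogen and a methylene group, and that methylene links it to a furan ring, a five-membered ring with one oxygen. The link goes through a ring carbon with no bond to the ring oxygen. Reactant and product are each a single molecule, both neutral overall.

Going to the right, H7-C4 forms and B7-H7 breaks. C4-O9 drops to a single bond. C4 ends with two hydrogens, the former H7 being one of them, and the product has a two-carbon chain from O9 to the furan ring. B7 ends with three bonds, O9 with two, and neither atom carries a formal charge.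

Each barrier stands above the reactant at its lowest located minimum; a solvent model enters by single points alone, on the geometries optimised in the gas phase; the level is B3LYP-D3(BJ)/def2-SVP throughout, and the kind of energy is electronic.

The barrier of this step is 11.6 kcal/mol in the gas phase, 12.9 kcal/mol in a conductor-like polarizable continuum model of toluene: a change of +1.3 kcal/mol.

Among the steps counted for the class, 257 in all, this change of medium moves the barrier by +1.5 kcal/mol in the median; +1.1 kcal/mol to +1.9 kcal/mol covers eight of ten steps; this step belongs to those counted and lies within that span.

As for a further step of this class, to get the barrier in the conductor-like model of toluene, add 1.5 kcal/mol to the one in the gas phase; the margin that goes with the estimate is 0.4 kcal/mol, the span's greatest distance from the median; the margin tells how well the one medium's barrier can stand in for the other's, nothing on the continuum model's accuracy.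

For the step at hand, 11.6 kcal/mol plus 1.5 kcal/mol gives 13.1 kcal/mol; the barrier computed in the conductor-like model of toluene is 12.9 kcal/mol, so that 0.2 kcal/mol lies between the two, inside the margin; with nothing added the gap would be 1.3 kcal/mol.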